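The forecaster thought on seeing the structures that nothing in this step would be assisted. Here is what is drawn. The reactants are `CC` and `C/C(N)=N\C=O`, the products are `[H]/N=C(/C)N` and `CCC=O`, and with labels the step is `C[CH3:5].C/C(N)=[N:7]\[CH:2]=O>>C/C(N)=[N:7]/[H].C[CH2:5][CH:2]=O`. Four bonds change. C5-H5 breaks and C2-N7 breaks. C5-C2 forms and N7-H5 forms. The four reacting atoms C5, H5, N7 and C2 make a ring of four atoms at the transition state. C2 is the carbon of the formyl group, N7 is the nitrogen joined to it, and C5 with H5 belongs to the alkane.

Now the forecaster's reasoning, kept short for later. The forecaster reasoned that the hydrogen would have to come off an unactivated alkane carbon, so that the partly broken bond to hydrogen should get next to no stabilisation. It reasoned that N7 would be conjugated with the formyl carbonyl, so that the bond from C2 to N7 should be somewhat amide-like and costly to stretch. The forecaster thought that the carbonyl should make C2 somewhat electrophilic, but it thought that C5 would bring no nucleophilic character and that the help should be weak. In the forecaster's view a four-membered ring with a hydrogen moving at an acute angle should be a very awkward geometry. From these points together it expected a very high barrier.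

On the position of the transition state, the forecaster argued that the step should be roughly balanced in energy. It reasoned that a strong alkane bond to hydrogen and a conjugated carbon-nitrogen bond would be exchanged for a carbon-carbon bond and a strong bond from nitrogen to hydrogen. A central transition state was what it expected from that balance. For the geometry, the forecaster pictured the bond from C2 to N7 as stretched well past its normal length without being severed. The new bond from N7 to H5 should, it thought, stand clearly above a normal length for such a bond.

Next, what the calculation gives, geometry before energy. At the saddle point it finds lengths of 2.44 Å for C5-C2 and 1.08 Å for N7-H5 and 1.85 Å for C5-H5 and 1.46 Å for C2-N7 at the transition state. A note on terms for what comes next: by bond order is meant the Wiberg bond order in the IAO basis, by charge the IAO charge, at B3LYP-D3(BJ)/def2-SVP on the data set's geometries. On the two bonds to H5: C5-H5 has made 84% of its change in bond order at the transition state, and N7-H5 has made 76% of its change in bond order. On the two bonds to C2: C5-C2 has made 25% of its change in bond order, and C2-N7 has made 21% of its change in bond order. Setting the two pairs side by side: at the transition state, C5-H5 is further along than C5-C2, and at the transition state, C2-N7 is less advanced than N7-H5. Over the whole set, on average the four forming and breaking bonds stand at 52% of their change in bond order at the transition state. The calculation also gives a synchronicity of 0.63 at the transition state. For the charges it finds a charge of -0.52 e on C5 at the transition state and a charge of 0.26 e on H5.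

Now the energies, and the convention for them: the level is B3LYP-D3/TZVP in the gas phase and the energies are given in electronic energy, unless something else is named; a barrier is counted from the separate reactants, each as the data set optimised it on its own. The RGD1 data set gives the energies, at B3LYP-D3/TZVP; ours, on the set's geometries, are the bond orders and charges, at B3LYP-D3(BJ)/def2-SVP; the set assigned the saddle point to this reaction with a trained classifier, and it reports no path followed from it at a DFT level. For the forward direction the calculation gives a barrier in electronic energy at B3LYP-D3/TZVP in the gas phase (above the separate reactants, each as the data set optimised it on its own) that comes to 69.2 kcal/mol. Between the two sides it gives a reaction energy in electronic energy at B3LYP-D3/TZVP in the gas phase (between the molecules of the two sides, each as the data set optimised it on its own) that comes to 9.0 kcal/mol. At this level, and counted this way, the step is more uphill than the rough balance that the forecaster expected. For the way back there is a 60.2 kcal/mol reverse barrier in electronic energy at B3LYP-D3/TZVP in the gas phase (above the separate products, each as the data set optimised it on its own).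

The verdicts, item by item. On the barrier: the blind forecast of 75.0 kcal/mol for the barrier in electronic energy at B3LYP-D3/TZVP in the gas phase (above the separate reactants, each as the data set optimised it on its own) lies 5.8 kcal/mol over the calculated value. On where the transition state stands: the blind forecast that the transition state would be central holds: this is a central transition state. On the bond from nitrogen to hydrogen: the blind forecast of 1.35 Å for N7-H5 at the transition state is 0.27 Å longer than the calculated value. On the bond between the formyl carbon and the nitrogen: the forecast of 1.90 Å for C2-N7 is 0.44 Å longer than the calculated value.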